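Begin with what stays put: every bond, every ring and every substituent are the same on both sides of this step, and start and end are drawn alike, as `c1c(cc2[n:5]([cH:6]1)[c:9](-[c:8]1[cH:1]cnc[c:4]1[Cl:3])[n:2]n2)-c1cc(C(NC2CC2)=O)cc(c1C)F`. The neural network potential OrbMol v2 gave both geometries and energies. Now look at the drawing with me. What moves? The bond C9-C8 is the axis, and it links two aromatic parts. C9 belongs to the triazole half of a fused bicycle, whose other half is a pyridine ring. C8 belongs to a chloropyridine ring. Further out, the fused system carries a benzene ring with a methyl group, a fluorine and a cyclopropyl amide, and that ring sits away from the axis. What happens here is a biaryl-type turn through the plane. Which atoms guard the turn? Of the four atoms beside the axis, N5 belongs to a fused ring, N2 is bare, C4 bears a chlorine and C1 bears a hydrogen. Which of them meet as the rings pass? In the flat form N5 lines up with C1, and N2 with C4. A second flat form, N5 beside C4, was left out. The drawing still leaves open how far the rings swing, how the edges get past each other, and what the passage costs. Take the swing first. The angle between the two ring planes moves from about 60° through 0° in the transition structure to about 55°. What about the axis itself? C9-C8 keeps the value 1.47 Å from start to end. How do the edges respond? The angle N5-C9-C8 goes from 124° through 128° in the transition state to 124°. And how tight do they get? On the edge where N5 faces C1, the closest contact at the transition state is H6···H1 at 1.72 Å. Where N2 passes C4, the nearest approach is N2···Cl3 at 2.88 Å. Now for the cost, and you need the terms of the account. Values are gas-phase electronic energy, measured from the starting form, where nothing else is named. The climb takes a 7.0 kcal/mol barrier in electronic energy. The barrier belongs to a single starting conformer. Add the thermal terms and you read 7.7 kcal/mol as the free energy of activation at 298 K (low modes after Grimme). The potential stands in for ωB97M-V in def2-TZVPD. One last question: how do the two ends compare? The end minus the start comes to 0.1 kcal/mol in electronic energy, and the two count as level.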